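In `n1c(Cc2ccccc2-c2ccccc2)sc(CNC(c2ccc(cc2)-[c:1]2[n:7][n:11][c:4]([n:3][n:10]2)C)=O)n1.[CH:8]1CC[CH:5]=1>>[N:10]1=[N:3][C@@:4]2(C)[N:11]=[N:7][C@@:1]1([C@@H:8]1[C@H:5]2CC1)c1ccc(C(NCc2nnc(Cc3c(-c4ccccc4)cccc3)s2)=O)cc1`, the ring carbon C4 of the substrate carries a methyl group, and the ring carbon C1 carries a benzene ring with an amide in the para position. The full substrate is `c1c(c(-c2ccccc2)ccc1)Cc1sc(CNC(c2ccc(-c3nnc(nn3)C)cc2)=O)nn1`. On the other partner, the cyclobutene `C1C[CH:8]=[CH:5]1`, C5 and C8 are the two ends of the double bond, and each bears one hydrogen and one ring methylene group.

In kind, the step is a cycloaddition of an alkene to a tetrazine, as far as the bicycle that still holds nitrogen.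

Two bonds form, C1-C8 and C4-C5. In the drawn product, C8-C5 turns into a single bond, and N3-N10 and N7-N11 rise to double bonds.

What might the structures suggest? The forecaster saw the structures, the changing bonds, the method and the questions, but no number. The forecaster judged the cyclobutene easier to distort than an open-chain alkene. The forecaster judged the substrate only moderately activated. The forecaster reasoned that the methyl group would donate a little and that the aryl group would withdraw weakly. The forecaster argued that a barrier counted from the bound partners should exceed one counted from separated species.

The forecaster reasoned that the two inequivalent ends would bond unequally. C4 was expected to lose no aryl conjugation on pyramidalizing. C1 would have to twist away from conjugation with its aryl group, so its new bond should be the longer one at the transition state.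

In the calculation, C4-C5 at the transition state, 2.12 Å, is shorter than C1-C8, 2.18 Å. The blind guess of 2.17 Å for C4-C5 at the transition state ended up 0.05 Å too long. The forecast of 2.27 Å for C1-C8 turned out 0.09 Å too long. For comparison, the computation shows C4-C5 at 1.54 Å at the path's end and C1-C8 at 1.55 Å at the product end.

How far have the bonds changed at the transition state? GFN2-xTB yielded the Wiberg bond orders and the charges. The two forming bonds appear as C4-C5 with a bond order of 0.31 at the saddle and C1-C8 with a bond order of 0.27. The double bond of the cyclobutene appears as C8-C5 with a bond order of 1.52. Within the ring of the substrate, the calculation finds N3-N10 with a bond order of 1.54 and N7-N11 with a bond order of 1.54. The ring bonds at the two reacting carbons include N10-C1 with a bond order of 1.24 and C4-N3 with a bond order of 1.23.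

Which partner gives electrons? The cyclobutene has given up electron density at the saddle point, and the substrate has taken up electron density at the transition state.

How high is the step?

The neural network potential OrbMol v2 provided the coordinates and energies. The potential mimics ωB97M-V with def2-TZVPD. A small network taught on related steps at the potential's target DFT level corrected both geometries and energies. The scale is gas-phase electronic energy, from the complex of the two partners. The computation returns a 15.3 kcal/mol barrier. The blind guess of 17.0 kcal/mol for the barrier was 1.7 kcal/mol too high. For the step as a whole, the calculation returns a reaction energy of -23.0 kcal/mol, from the first minimum to the last. The start is one located arrangement of the partners, in one conformer, which need not be the lowest.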